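The reaction as drawn is `CC[C:1](=[O:6])[Si:9](C)(C)C>>CC[C:1][O:6][Si:9](C)(C)C`. As drawn, from left to right, this step is a 1,2-shift of silicon from carbon to oxygen in an acylsilane. In the reactant, C1 is the carbonyl carbon of the acylsilane: it carries an ethyl group, a doubly bonded O6 and a silyl group attached through Si9. O6 has no other neighbour. Si9 holds three methyl groups and C1 as its four partners. In the product, Si9 is bonded to O6 in place of C1: Si9-O6 forms and Si9-C1 breaks. C1-O6 drops to a single bond, and O6 links C1 to Si9. C1 is drawn with two neighbours, the methylene carbon of the ethyl group and O6, with no hydrogen and no formal charge. The product is a carbene bearing an ethyl group and a trimethylsilyloxy group. The structures are the gas-phase ones throughout, and a solvent model is laid on them in single-point calculations; every barrier here is an electronic energy at B3LYP-D3(BJ)/def2-SVP; barriers are heights above the reactant at its lowest located minimum. From the gas phase to a conductor-like polarizable continuum model of toluene this step's barrier goes from 37.8 kcal/mol to 38.8 kcal/mol; that makes a shift of +1.0 kcal/mol. Across the 105 steps counted in this class, the barrier shifts by a median of +0.5 kcal/mol, in eight of ten steps by +0.1 kcal/mol to +0.9 kcal/mol; this step belongs to those counted and lies above that span. With a further step of the class in view, the estimate of the barrier in the conductor-like model of toluene is the value in the gas phase plus 0.5 kcal/mol, in most cases within 0.4 kcal/mol (so far does the span reach from its median); no error of a continuum model is in that margin, only the spread of the shift; with 0.4 kcal/mol of margin on 0.5 kcal/mol, eight cases of ten share the sign of the shift, while its size runs from +0.1 kcal/mol to +0.9 kcal/mol: which way is settled, how far is not. With this step's own numbers the rule reads 37.8 kcal/mol plus 0.5 kcal/mol, or 38.3 kcal/mol; computed in the conductor-like model of toluene, the barrier is 38.8 kcal/mol, so that 0.5 kcal/mol lies between the two, outside the margin; with nothing added the gap would be 1.0 kcal/mol.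

How often such an estimate holds was counted on some computed cases of the class; for further cases it may hold less often.

This step's gas-phase barrier is better taken from ωB97M-V/def2-TZVP, which on the same geometries gives 30.7 kcal/mol.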